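`CC[C@@:3]1(c2ccccc2OC)[CH2:4][C:7](=O)[O:9]1>>CC[C:3](c1ccccc1OC)=[O:9].O=[C:7]=[CH2:4]`

`CCC[C@:3]1(CC)[CH2:4][C:7](=O)[O:9]1>>CCC[C:3](CC)=[O:9].O=[C:7]=[CH2:4]`

The two reactions shown share their class: either one, taken from left to right as drawn, is a [2+2] cycloreversion of a beta-lactone to a ketene and a carbonyl compound.

Single change between the two structures: the group on C3, a 2-methoxyphenyl ring in the 2-methoxyphenyl member, a propyl chain in the propyl member. Left-hand side, both members: one beta-lactone, a four-membered ring. Going round it: C3, C4, C7, O9, then back to C3, with C7 as the carbonyl carbon of the lactone. Right-hand side, both members: two separate molecules, a ketone and ketene. C4-C3 breaks, and O9-C7 breaks. The four-membered ring is gone from the right-hand side. C3-O9 rises to a double bond, the carbonyl of the ketone. C4-C7 rises to a double bond, the carbon-carbon bond of ketene. On the right, C3 and O9 belong to the ketone, C4 and C7 to ketene. C3 is a stereocentre on the left and none on the right.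

The changed group sits directly on C3, an atom whose bonds change, on both sides: on the left on a ring atom of the lactone, on the right on the carbonyl carbon of the ketone. Ketene carries no part of it. In the 2-methoxyphenyl member an aromatic ring carbon is bonded to C3, and the methoxy group stands on the ring carbon next to that one, off the atoms whose bonds change. In the propyl member the end methylene of the chain is bonded to C3, and the remaining two carbons of the chain are off those atoms too.

Gas phase and electronic energy are common to the four reaction energies; at neither level is a structure relaxed again: reactants and products stand as optimised at B3LYP-D3(BJ)/def2-SVP; both reaction energies are defined alike: the difference between the separate, relaxed molecules of the two sides, with the left-hand side subtracted; which member has the lower, that is the more negative, reaction energy is said only for differences above 1.0 kcal/mol.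

Taken at B3LYP-D3(BJ)/def2-SVP, the reaction energy is 28.5 kcal/mol in the 2-methoxyphenyl member's case and 27.5 kcal/mol in the propyl member's, 1.0 kcal/mol from each other: no lower member is named.

The reaction energies at B3LYP-D3(BJ)/def2-TZVP are 23.2 kcal/mol (the 2-methoxyphenyl member) and 22.0 kcal/mol (the propyl member): a difference of 1.2 kcal/mol, and the propyl member lies lower.

On paper, the propyl member's reaction forwards and the 2-methoxyphenyl member's backwards add up to an exchange, whose energy is the propyl member's reaction energy less the 2-methoxyphenyl member's.

Between B3LYP-D3(BJ)/def2-SVP and B3LYP-D3(BJ)/def2-TZVP the shifts in reaction energy are -5.3 kcal/mol for the 2-methoxyphenyl member, -5.5 kcal/mol for the propyl member: the difference goes from -1.0 kcal/mol to -1.2 kcal/mol, a change of 0.2 kcal/mol.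

The count for this class covers 170 pairs built from 138 reactions: the median sizes are 5.8 kcal/mol for the shift of a reaction energy and 0.3 kcal/mol for the change of a difference; in eight pairs out of ten the change stays at 0.8 kcal/mol or less; for the 136 pairs that can be ranked at B3LYP-D3(BJ)/def2-SVP, the ranking at B3LYP-D3(BJ)/def2-TZVP is the same in 131, reversed in none and too close to call in 5; this pair was itself counted for the class.

On a further pair from this class, the difference at B3LYP-D3(BJ)/def2-SVP is kept as the estimate at B3LYP-D3(BJ)/def2-TZVP, with 0.8 kcal/mol either way covering eight cases out of ten; in 131 of the 136 ranked pairs the lower member stays the same; one reaction energy alone shifts by 5.8 kcal/mol in the median, at least double the 0.3 kcal/mol of a difference; what is measured is the change of level, not the error of either level.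

The rule, applied to this pair, misses by 0.2 kcal/mol, within the 0.8 kcal/mol allowed; at B3LYP-D3(BJ)/def2-SVP no lower member can be named, while at B3LYP-D3(BJ)/def2-TZVP the propyl member lies lower.

How often such an estimate holds was counted on some computed cases of the class; for further cases it may hold less often.

B3LYP-D3(BJ)/def2-TZVP puts the reaction energies too low: on the same geometries ωB97M-V/def2-TZVP gives +30.6 kcal/mol for the 2-methoxyphenyl member and +28.5 kcal/mol for the propyl member.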